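What happens to the bonds in the step `COC(OC)[C:3](=[O:8])/[CH:9]=[CH:2]\[O:1][SiH3:6]>>COC(OC)/[C:3]([O:8][SiH3:6])=[CH:9]/[CH:2]=[O:1]`, where does the transition state lie, and how high is the barrier?

In the reactant `COC(OC)[C:3](=[O:8])/[CH:9]=[CH:2]\[O:1][SiH3:6]`, the silyl group Si6 sits on the enol oxygen O1, and O1 is joined to C2. C2 is double-bonded to C9. C9 is joined to C3, which bears the ketone oxygen O8 and a carbon with two methoxy groups. In the product `COC(OC)/[C:3](=[CH:9]/[CH:2]=[O:1])[O:8][SiH3:6]`, Si6 sits on O8, O1 is the aldehyde oxygen on C2, and C3 is double-bonded to C9. Reading the two drawings against each other, O8-Si6 forms and O1-Si6 breaks. In the same step C2-O1 rises to a double bond, C3-C9 rises to a double bond, O8-C3 drops to a single bond and C9-C2 drops to a single bond. As drawn, from left to right, this step is a 1,5-shift of a silyl group between the two oxygens of a silyl enol ether of a 1,3-dicarbonyl compound.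

The forecaster pictured silicon bridging O1 and O8 in a cyclic transition state. It reasoned that silicon would keep partial bonding to both oxygens. The exchange should therefore run in a single stage, with the two silicon-oxygen bonds changing together. The forecaster judged reactant and product to be close in energy, so the transition state should sit near the midpoint of the path. The forecaster expected a barrier above simple rotations and below bond-breaking energies.

For the energies, unless something else is named, an energy here is an electronic energy at B3LYP-D3(BJ)/def2-SVP in the gas phase, and a barrier is counted from the minimum at the reactant end of the path. By bond order is meant the Wiberg bond order in the IAO basis.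

The atom to follow is Si6, between O8 and O1. For these two contacts, at 50% of the stretch of the path in which the bonds change the electronic energy at B3LYP-D3(BJ)/def2-SVP in the gas phase is 5.6 kcal/mol above the minimum at the reactant end of the path, with O8-Si6 at 1.93 Å (bond order 0.44), O1-Si6 at 1.88 Å (0.50).

Where does the transition state lie? The transition state lies at 54% of the stretch of the path in which the bonds change. The blind forecast that the transition state would be central holds: the two forming and breaking bonds have made 50% of their change in bond order at the transition state, on average: by that measure (under 40% early, over 60% late) it is central; where it lies on the way, in per cent of the stretch, is another measure.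

How high is the barrier? The calculation gives a barrier in electronic energy above the minimum at the reactant end of the path at ωB97M-V/def2-TZVP//B3LYP-D3(BJ)/def2-SVP in the gas phase that comes to 5.7 kcal/mol. Beside it stands a barrier in electronic energy above the minimum at the reactant end of the path at B3LYP-D3(BJ)/def2-SVP in the gas phase that comes to 5.8 kcal/mol. The blind forecast of 23.0 kcal/mol for the barrier in electronic energy above the minimum at the reactant end of the path at B3LYP-D3(BJ)/def2-SVP in the gas phase came out 17.2 kcal/mol too high.

The two bonds at Si6 can also be read one at a time. O8-Si6 is half changed at 46% of the stretch of the path in which the bonds change, and O1-Si6 is half changed at 62% of that stretch. On their sequence, the blind forecast that the two bonds would change together along the path has the numbers leaning against it: they put O8-Si6 ahead, though not by enough on every measure for a firm call. As for the shape of the path, the forecast that the path would run in one stage holds: along the path the bonds change in one stage.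

On O8-Si6 and O1-Si6 once more, at 99% of the stretch of the path in which the bonds change the electronic energy at B3LYP-D3(BJ)/def2-SVP in the gas phase is 0.3 kcal/mol above the minimum at the reactant end of the path, with O8-Si6 at 1.73 Å (bond order 0.69), O1-Si6 at 2.43 Å (0.14). For the whole step, the calculation finds a reaction energy in electronic energy between the minima at the two ends of the path at B3LYP-D3(BJ)/def2-SVP in the gas phase that comes to -0.1 kcal/mol.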